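The groups on and next to the reacting atoms can be read from the reaction as drawn: `Clc1cccc([C:9]([CH:4]=[C:3]=[O:8])=[O:1])c1.[CH2:2]=[O:10]>>Clc1cccc([C:9]2=[CH:4][C:3](=[O:8])[O:10][CH2:2][O:1]2)c1`. As drawn, from left to right, this step is a [4+2] cycloaddition of an alpha-oxoketene with a carbonyl compound to a 1,3-dioxin-4-one. The left-hand molecule is the alpha-oxoketene: the ketone carbon C9, double-bonded to O1, bears a meta-chlorophenyl group and is joined to C4, a carbon with one hydrogen. C4 is double-bonded to C3, and C3 is double-bonded to O8. The partner is formaldehyde, with C2 carrying two hydrogens and double-bonded to O10. The reacting atoms O1 and C3 are the ends of the chain O1, C9, C4, C3, and C2 and O10 are the two ends of the carbonyl group. On the right stands one molecule, the cyclic product. Two bonds are new: O1-C2 forms and C3-O10 forms. No bond is drawn as gone between any pair of atoms. O1-C9 drops to a single bond, C4-C3 drops to a single bond and C2-O10 drops to a single bond, while C9-C4 rises to a double bond. The product's ring has six members. In the product, C2 is a methylene carbon between O1 and O10, and C3 is a carbonyl carbon bonded to O10 and C4. The comparison is of electronic energies in the gas phase; the two levels differ in how the energy is computed, not in the structures: the geometries are those of B3LYP-D3(BJ)/def2-SVP; a reaction energy is the difference between the separate, relaxed molecules of the two sides. At M06-2X/def2-TZVP this step's reaction energy is -37.8 kcal/mol; at ωB97M-V/def2-TZVP it is -35.0 kcal/mol; that is a shift of +2.8 kcal/mol. Among the 473 steps counted for this class, shifts run from +1.2 kcal/mol to +2.5 kcal/mol in eight cases of ten, with a median of +1.9 kcal/mol; among those counted, this step lies over that span. For a further step of this class, the class's rule gives that step's reaction energy at ωB97M-V/def2-TZVP as the one at M06-2X/def2-TZVP plus 1.9 kcal/mol, usually to within 0.7 kcal/mol, as far as that span reaches from the median; such a margin covers the move from one level to the other and says nothing of the error left at the second. For this step the rule yields -37.8 kcal/mol plus 1.9 kcal/mol, that is -35.9 kcal/mol, against -35.0 kcal/mol at ωB97M-V/def2-TZVP; the two values lie 0.9 kcal/mol apart, outside the margin.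

How often such an estimate holds was counted on some computed cases of the class; for further cases it may hold less often.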